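The bonds at issue carry their labels in the step as drawn: `COC(=O)[C:5](C)=[N+:4]=[N-:6].CCOC[C:2]#[CH:1]>>CCOC[C:2]1=[CH:1][N:6]=[N:4][C@:5]1(C)C(=O)OC`. C5-C2 and N6-C1 are new bonds, and they close a ring of five atoms: C5, C2, C1, N6 and N4. C5-N4 drops to a single bond, the triple bond C2-C1 becomes a double bond, and no bond on the drawing breaks. C5 keeps its methyl and ester groups, C2 keeps the ethoxymethyl chain, and C1 keeps its hydrogen.

The step drawn here, read from left to right, is a 1,3-dipolar cycloaddition of a diazo compound to an alkyne. At the saddle point the reacting atoms form a ring of five atoms, and the carbonyl group on C5 is s-trans, its oxygen on the side of its bond to C5 away from the double bond C5-N4. How high is the climb to that saddle point? Is that height one number, or does it move with the kind of energy quoted and with the level of theory?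

Here the level is ωB97M-V/def2-TZVP//B3LYP-D3(BJ)/def2-SVP in the gas phase, energies are told in electronic energy and a barrier is measured from the separated molecules, save where something else is named. On that footing the step faces a 17.7 kcal/mol barrier at ωB97M-V/def2-TZVP//B3LYP-D3(BJ)/def2-SVP in the gas phase, in electronic energy, above the separated molecules.

Now the kinds of energy, one after another, for the same saddle point. Next comes a 19.0 kcal/mol barrier at ωB97M-V/def2-TZVP//B3LYP-D3(BJ)/def2-SVP in the gas phase, in electronic energy with zero-point energy, above the separated molecules. Going from electronic energy to electronic energy with zero-point energy at B3LYP-D3(BJ)/def2-SVP in the gas phase raises the barrier, counted from the separated molecules, by 1.3 kcal/mol. The following kind brings an 18.3 kcal/mol barrier at ωB97M-V/def2-TZVP//B3LYP-D3(BJ)/def2-SVP in the gas phase, in enthalpy, above the separated molecules. Going from electronic energy to enthalpy at B3LYP-D3(BJ)/def2-SVP in the gas phase moves the barrier, counted from the separated molecules, by 0.6 kcal/mol: the two values count as about the same. Free energy is the next kind, and the calculation places the step at a 32.7 kcal/mol barrier at ωB97M-V/def2-TZVP//B3LYP-D3(BJ)/def2-SVP in the gas phase, in free energy (harmonic, 1 atm), above the separated molecules. With the treatment of the low modes changed, the same saddle point has a 33.3 kcal/mol barrier at ωB97M-V/def2-TZVP//B3LYP-D3(BJ)/def2-SVP in the gas phase, in free energy (low modes after Grimme, 1 atm), above the separated molecules. The standard state of a free energy fixes the reference at which each species is counted, and for dissolved molecules that reference is a concentration and not a pressure. Counted at that other standard state, the harmonic treatment leads to a 30.8 kcal/mol barrier at ωB97M-V/def2-TZVP//B3LYP-D3(BJ)/def2-SVP in the gas phase, in free energy (harmonic, 1 M), above the separated molecules. The low-mode treatment at the same standard state leads to a 31.4 kcal/mol barrier at ωB97M-V/def2-TZVP//B3LYP-D3(BJ)/def2-SVP in the gas phase, in free energy (low modes after Grimme, 1 M), above the separated molecules.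

What happens when the level of theory changes and the geometries stay as they are? The barrier in electronic energy above the separated molecules in the gas phase, always with the saddle point and the minima on both sides as optimised at B3LYP-D3(BJ)/def2-SVP, comes to 12.7 kcal/mol at B3LYP-D3(BJ)/def2-SVP, 21.5 kcal/mol at B3LYP/6-31G(d), 20.1 kcal/mol at ωB97X-D/def2-TZVP and 17.7 kcal/mol at ωB97M-V/def2-TZVP. In the first comparison, with B3LYP-D3(BJ)/def2-SVP as the reference, B3LYP/6-31G(d)//B3LYP-D3(BJ)/def2-SVP gives a barrier, counted from the separated molecules, that is 8.8 kcal/mol higher, in electronic energy in the gas phase. In the second, with B3LYP-D3(BJ)/def2-SVP as the reference, ωB97X-D/def2-TZVP//B3LYP-D3(BJ)/def2-SVP gives a barrier, counted from the separated molecules, that is 7.4 kcal/mol higher, in electronic energy in the gas phase.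

Where does the step lead, once the ring is closed? The path ends with a -39.3 kcal/mol reaction energy at B3LYP-D3(BJ)/def2-SVP in the gas phase, in electronic energy, between the minima at the two ends of the path. The step ends with a -44.0 kcal/mol reaction energy at ωB97M-V/def2-TZVP//B3LYP-D3(BJ)/def2-SVP in the gas phase, in electronic energy, between the minima at the two ends of the path.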